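The question is what happens to the bonds in the step `C[C:9](=[O:3])[C-:2](C)[N+:4]#[C:6]C1CCCC1>>C[c:9]1[o:3][c:6](C2CCCC2)[n:4][c:2]1C`, how far they have come at the transition state, and how high the barrier is.

As drawn, C9 is a carbonyl carbon that carries a methyl group and a double bond to O3. Its neighbour C2 carries the formal negative charge and a second methyl group, and C2 is bonded to N4. N4 carries the formal positive charge and a triple bond to C6, and C6 bears the cyclopentyl ring. O3 and C6 are the two ends of a chain that runs from O3 through C9, C2 and N4 to C6.

As drawn, from left to right, this step is a ring closure of a C-acyl nitrile ylide to an oxazole.

One bond forms: C6-O3 closes a five-membered ring of C2, C9, O3, C6 and N4. No bond breaks as drawn. C9-O3 drops to a single bond, C2-C9 gains double-bond character, and C6-N4 goes from the drawn triple bond to a bond of the new ring.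

The bond orders are of Wiberg's kind, in the IAO basis and the charges are IAO charges, at B3LYP-D3(BJ)/def2-SVP. How far has C6-O3 come at the saddle point? Do C2-C9, C6-N4 and C9-O3 move with it? Does charge pass between the two ends of the chain on the way there?

The optimised saddle point has a C6-O3 distance of 2.49 Å at the transition state, and the path ends with a C6-O3 distance of 1.36 Å at the product end of the path. The same structure has a C6-O3 bond order of 0.17 at the transition state, and C6-O3 has covered 10% of the way to its product bond order. Around the forming bond it holds a C2-C9 bond order of 1.17, a C6-N4 bond order of 2.13 and a C9-O3 bond order of 1.64.

The oxygen end of the chain carries a charge of -0.47 e on O3 at the reactant end of the path and a charge of -0.48 e on O3 at the transition state. The carbon end carries a charge of 0.04 e on C6 at the reactant end of the path and a charge of 0.12 e on C6 at the transition state.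

Where does this structure lie between reactant and product? The saddle point is early.

How high is the climb to this point? Unless something else is named, barriers are counted from the reactant at its lowest located minimum and given in electronic energy, in the gas phase, at ωB97M-V/def2-TZVP//B3LYP-D3(BJ)/def2-SVP. The calculation gives a 1.6 kcal/mol barrier at ωB97M-V/def2-TZVP//B3LYP-D3(BJ)/def2-SVP in the gas phase, in electronic energy, above the reactant at its lowest located minimum.

Where does the step end? The ring closure comes out with a reaction energy of -50.1 kcal/mol at ωB97M-V/def2-TZVP//B3LYP-D3(BJ)/def2-SVP in the gas phase, in electronic energy, between the reactant and the product, each at its lowest located minimum.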